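`C[CH:2]1N=[C:5]1C[CH:3]=[CH2:6]`

Two bonds have to be made in this rearrangement, C3-C5 and C2-C6, and one has to be given up, C2-C5. The reactant `C[CH:2]1N=[C:5]1C[CH:3]=[CH2:6]` carries a three-membered ring built from C2, the nitrogen atom and C5, with a methyl group on C2 and an allyl chain on C5; the chain ends in the double bond between C3 and C6. In the product `C[CH:2]1N=[C:5]2C[CH:3]2[CH2:6]1` the nitrogen atom is still doubly bonded to C5. C5 now belongs to a three-membered carbon ring that includes C3 and the methylene group of the former chain. C2 is tied to C6, and a five-membered ring holding the nitrogen atom is fused to the small carbon ring. The bond C3-C6 drops to a single bond in the same step. At the saddle point the reacting atoms C2, C5, C3 and C6 form a ring of four atoms.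

What the drawn structures leave open is the height of the passage. How high is a barrier in which a ring bond is exchanged for two new carbon-carbon bonds across a four-atom array? How does the product stand against the reactant? And how does the number depend on the level chosen to evaluate it? A convention is needed for all that comes next: barriers are counted from the minimum at the reactant end of the path; unless something else is named they are given in electronic energy, in the gas phase, at B3LYP-D3(BJ)/def2-SVP. The saddle point and the minima on both sides of it were optimised at that level, and every other level discussed below is a single point on those structures.

For the geometry's own level the calculation finds a 78.9 kcal/mol barrier in electronic energy above the minimum at the reactant end of the path at B3LYP-D3(BJ)/def2-SVP in the gas phase. The step comes with a reaction energy of 10.4 kcal/mol in electronic energy between the minima at the two ends of the path at B3LYP-D3(BJ)/def2-SVP in the gas phase. Leaving out the dispersion correction yields an 80.8 kcal/mol barrier in electronic energy above the minimum at the reactant end of the path at B3LYP/def2-SVP//B3LYP-D3(BJ)/def2-SVP in the gas phase, alongside a reaction energy of 12.0 kcal/mol in electronic energy between the minima at the two ends of the path at B3LYP/def2-SVP//B3LYP-D3(BJ)/def2-SVP in the gas phase. On the correction itself, at B3LYP-D3(BJ)/def2-SVP, in electronic energy, the D3(BJ) dispersion term lowers the barrier, counted from the minimum at the reactant end of the path, by 2.0 kcal/mol.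

The two remaining levels use a different basis set as well as a different density functional. One of them returns a 75.2 kcal/mol barrier in electronic energy above the minimum at the reactant end of the path at M06-2X/def2-TZVP//B3LYP-D3(BJ)/def2-SVP in the gas phase, with a reaction energy of 11.6 kcal/mol in electronic energy between the minima at the two ends of the path at M06-2X/def2-TZVP//B3LYP-D3(BJ)/def2-SVP in the gas phase. Set against B3LYP-D3(BJ)/def2-SVP, M06-2X/def2-TZVP//B3LYP-D3(BJ)/def2-SVP lowers the barrier, counted from the minimum at the reactant end of the path, by 3.6 kcal/mol, both in electronic energy in the gas phase. The other level assigns the step a 77.6 kcal/mol barrier in electronic energy above the minimum at the reactant end of the path at ωB97M-V/def2-TZVP//B3LYP-D3(BJ)/def2-SVP in the gas phase, and its product end corresponds to a reaction energy of 10.5 kcal/mol in electronic energy between the minima at the two ends of the path at ωB97M-V/def2-TZVP//B3LYP-D3(BJ)/def2-SVP in the gas phase. Set against B3LYP-D3(BJ)/def2-SVP, ωB97M-V/def2-TZVP//B3LYP-D3(BJ)/def2-SVP lowers the barrier, counted from the minimum at the reactant end of the path, by 1.2 kcal/mol, both in electronic energy in the gas phase.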